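Which groups sit on the reacting atoms of `N#C[C:8]1(C#N)[CH2:9][N:4]1c1ccc(-c2cccc(Cl)c2)cc1>>N#C[C-:8](C#N)[N+:4](c1ccc(-c2cccc(Cl)c2)cc1)=[CH2:9]`? C8 carries two cyano groups and no hydrogen. C9 carries two hydrogens and no other group, a methylene in the ring. N4 carries an aryl group, and the nitrogen is neutral as drawn.

As drawn, from left to right, this step is a ring opening of an aziridine to an azomethine ylide.

What is the aryl group on N4? It is a benzene ring bonded to N4 through one carbon. At the para position this ring carries a second benzene ring, and that second ring bears a chlorine meta to the carbon that joins the two rings. None of these aryl atoms bears a label, and none of their bonds changes between the two sides.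

What does the ring of the reactant look like? It has three members, one nitrogen and two carbons. C8 and C9 are joined, C9 and N4 are joined, and N4 and C8 are joined.

Which bonds change? C8-C9 breaks, and the ring is gone with it. N4-C9 rises to a double bond. No new bond forms between atoms that were apart as drawn.

What is new in the product? In `[CH2:9]=[N+:4](c1ccc(-c2cccc(Cl)c2)cc1)[C-:8](C#N)C#N`, N4 bears a formal positive charge and a double bond to the methylene C9. C8 bears a formal negative charge, keeps its two cyano groups and is now joined to N4 alone among the former ring atoms. The two formal charges sit on neighbouring atoms, and the molecule as a whole is neutral.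

The geometries come from B3LYP-D3(BJ)/def2-SVP; the barriers, electronic energies in the gas phase, count from the reactant at its lowest located minimum. This step's barrier reads 24.5 kcal/mol at B3LYP-D3(BJ)/def2-SVP and 32.6 kcal/mol at ωB97M-V/def2-TZVP, a move by +8.1 kcal/mol. Of its class 57 steps are computed alike: for them that move has a median of +8.1 kcal/mol, and eight of ten lie between +7.3 kcal/mol and +8.3 kcal/mol: this step lies inside that span. A next step of this class computed alike: its barrier at B3LYP-D3(BJ)/def2-SVP plus the class's median, give or take 0.8 kcal/mol, is what to expect at ωB97M-V/def2-TZVP: it held in eight of ten or more of these steps. Held against this step: the sum, 32.6 kcal/mol, lies 0.0 kcal/mol from the barrier at ωB97M-V/def2-TZVP, 32.6 kcal/mol: inside the allowance.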